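Bonds to make and break in `C[CH:1](C)[CH2:9][Se@:8](C)=[O:7]>>C[C:1](C)=[CH2:9].C[Se:8][OH:7]`: H1-O7 forms, while H1-C1 and C9-Se8 break. As drawn, from left to right, this step is a selenoxide syn elimination. The reactant is a selenoxide: selenium Se8 carries a methyl group, the oxygen O7 through a double bond, and the methylene carbon C9. C9 is joined to C1, which carries two methyl groups and H1, its one hydrogen. C1-C9 rises to a double bond, giving isobutene with C9 as its methylene end. The second product has Se8 bound to a methyl group and to O7, and O7 bears the former H1 as a hydroxyl group. The selenium-oxygen link, drawn double in the reactant, is drawn single there. Se8 is drawn as a stereocentre in the reactant and carries no stereo mark in the product. No structure was relaxed in a solvent model: each such model acts on the gas-phase geometries as they are; a barrier is counted from the reactant at its lowest located minimum; barriers are told in electronic energy, at B3LYP-D3(BJ)/def2-SVP. For this step the calculation gives a barrier of 19.2 kcal/mol in the gas phase and of 22.1 kcal/mol in a conductor-like polarizable continuum model of acetonitrile, a shift of +2.9 kcal/mol with the change of medium. Across the 134 steps counted in this class, a median shift of +2.1 kcal/mol is found, and a span of +0.8 kcal/mol to +3.0 kcal/mol for eight of ten; this step belongs to those counted and lies within that span. With a further step of the class in view, add 2.1 kcal/mol to the value in the gas phase, and the result estimates that step's barrier in the conductor-like model of acetonitrile, plus or minus 1.3 kcal/mol (so far does the span reach from its median); the margin tells how well the one medium's barrier can stand in for the other's, nothing on the continuum model's accuracy; at 1.3 kcal/mol the margin is over half of the median's 2.1 kcal/mol: the rule says which way the barrier shifts rather than how far. For the step at hand, 19.2 kcal/mol plus 2.1 kcal/mol gives 21.3 kcal/mol; computed in the conductor-like model of acetonitrile, the barrier is 22.1 kcal/mol, and that leaves 0.8 kcal/mol, inside the margin; without the 2.1 kcal/mol of the rule the gap is 2.9 kcal/mol.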